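Which bonds change in `CCC(=O)[C@H:7]1[C:4](=O)[O:3][C:2]1=C(C)C>>CCC(=O)[CH:7]=[C:4]=O.CC(C)=[C:2]=[O:3]`, and what barrier does the calculation give for this step? Two bonds have to break, C7-C2 and C4-O3; C7-C4 rises to a double bond, and O3-C2 rises to a double bond. As drawn, from left to right, this step is a [2+2] cycloreversion of a 4-alkylidene beta-lactone to two ketenes. The reactant `CCC(=O)[C@H:7]1[C:4](=O)[O:3][C:2]1=C(C)C` holds a four-membered ring with the atoms in the sequence C7, C4, O3, C2, closed by the bond from C2 back to C7. C4 is the carbonyl carbon of the lactone; it bears a doubly bonded oxygen outside the ring and single bonds to O3 and C7. O3 is the ring oxygen, singly bonded to C4 and C2. C2 bears the alkylidene group, a double bond outside the ring to a carbon with two methyl groups. C7 is the stereocentre of the molecule; it bears one hydrogen and a propanoyl group, an ethyl group on a ketone carbonyl attached directly to C7. Neither the propanoyl group nor the two methyl groups appear among the bonds that change. One ketene, `CCC(=O)[CH:7]=[C:4]=O`, has the new double bond C7-C4; C4 now bears two double bonds, one to C7 and one to its oxygen, and C7 still bears its hydrogen and the propanoyl group. The other ketene, `CC(C)=[C:2]=[O:3]`, has the new double bond O3-C2; O3 is now its carbonyl oxygen, and C2 now bears two double bonds, one to O3 and one to the carbon with the two methyl groups. Both barriers are electronic energies in the gas phase, counted from the reactant at its lowest located minimum, on geometries from B3LYP-D3(BJ)/def2-SVP. +1.5 kcal/mol: by so much this step's barrier moves from M06-2X/def2-TZVP, 51.7 kcal/mol, to ωB97M-V/def2-TZVP, 53.2 kcal/mol. The 55 steps of its class computed alike show +0.5 kcal/mol in the median for that change, eight of ten between +0.1 kcal/mol and +1.0 kcal/mol: this step lies over the upper end of that span. The class's median move, +0.5 kcal/mol, is small: what counts on a next step of this class computed alike is the allowance: the barrier at M06-2X/def2-TZVP with the median added came within 0.5 kcal/mol of the barrier at ωB97M-V/def2-TZVP in eight of ten or more of these steps. On this step itself 51.7 kcal/mol with the median added gives 52.2 kcal/mol, 1.0 kcal/mol from the 53.2 kcal/mol at ωB97M-V/def2-TZVP: outside that allowance; without the median added the miss is 1.5 kcal/mol; this step is one of the 55 steps counted.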